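`C/[N:2]=[CH:5]/[CH:4]=[CH:3]\[O:7][C:9](=O)N1CCOCC1`

A methyl group sits on N2 and an acyl carbon, C9, sits on O7 in the reaction as drawn: `C/[N:2]=[CH:5]/[CH:4]=[CH:3]\[O:7][C:9](=O)N1CCOCC1>>C[N:2](/[CH:5]=[CH:4]\[CH:3]=[O:7])[C:9](=O)N1CCOCC1`.

The step drawn here, read from left to right, is a 1,5-shift of an acyl group from oxygen to nitrogen.

What is the reactant? It is an open chain that runs from N2 through C5, C4 and C3 to O7. N2 is an imine nitrogen: it bears the methyl group and a double bond to C5. C5, C4 and C3 each bear one hydrogen, and C4 and C3 share a carbon-carbon double bond. O7 links C3 to C9.

What is the acyl group? C9 carries a carbonyl oxygen and the nitrogen of a morpholine ring, and with O7 it makes a carbamate. The morpholine ring has six atoms, among them one nitrogen and one oxygen, and it stands unchanged on both sides of the arrow.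

How far apart are the two atoms that share the acyl group? Counted along the chain, C5, C4, C3 and O7 stand between N2 and C9.

Which bonds change? One bond forms and one breaks: N2-C9 forms and O7-C9 breaks. Along the chain, N2-C5 drops to a single bond and C5-C4 rises to a double bond. In the same step, C4-C3 drops to a single bond and C3-O7 rises to a double bond.

What is new in the product? C9 now bears two nitrogens, N2 and the morpholine nitrogen, besides its carbonyl oxygen, which makes it a urea carbon. N2 bears the methyl group, C5 and C9 through three single bonds. C3 is an aldehyde carbon, with O7 as its oxygen. Neither structure carries a formal charge, and the two are isomers.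

Counted from the reactant at its lowest located minimum; in this class one molecule passes through the saddle point; all at B3LYP-D3(BJ)/def2-SVP, geometries and harmonic frequencies too, as an ideal gas at 298.15 K and 1 atm.

From electronic to Gibbs free energy a barrier adds three changes: zero-point energy, thermal enthalpy, and entropy times minus the temperature.

The barrier goes from 18.1 kcal/mol in electronic energy to 19.6 kcal/mol in free energy: by +1.5 kcal/mol.

The entropy term alone comes to +2.8 kcal/mol: a single molecule keeps its translation and nearly all its rotation on the way to the saddle point.

Four in five of 96 counted reactions of the class show a correction from +1.2 kcal/mol to +2.5 kcal/mol, median +2.0 kcal/mol; here it lies inside that range.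

A margin of 0.8 kcal/mol around the electronic barrier plus 2.0 kcal/mol took in at least four in five of these reactions: keep it for a further reaction.

18.1 kcal/mol plus 2.0 kcal/mol makes 20.1 kcal/mol; computed: 19.6 kcal/mol; the gap, 0.5 kcal/mol, lies inside the margin.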